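`[CH2:6]=[S+:8][O-:4].C[C:7](C)=[CH:2]c1cccnc1`

Start with what sits on the reacting atoms. In the alkene, C7 carries two methyl groups, while C2 carries one hydrogen and a pyridine ring. In the small partner, S8 carries the methylene end C6 and the oxygen O4. Here is the step as drawn: `[CH2:6]=[S+:8][O-:4].C[C:7](C)=[CH:2]c1cccnc1>>C[C:7]1(C)[CH2:6][S:8][O:4][C@@H:2]1c1cccnc1`.

As drawn, from left to right, this step is a 1,3-dipolar cycloaddition of a sulfine (a thiocarbonyl oxide) to an alkene.

What must change? The bonds C6-C7 and O4-C2 form, C6-S8 and C7-C2 each drop to a single bond, and the product holds a five-membered ring.

What would you expect from these structures alone? The forecaster reasoned that the two methyl groups on C7 would tax the approach of C6. It judged the frontier orbitals of the sulfine poorly matched to an ordinary alkene. The forecaster reasoned that trading two pi bonds for two sigma bonds should be clearly downhill. It expected the weak sulfur-oxygen single bond kept in the ring and the quaternary carbon to limit the gain.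

Now to the calculated transition state, which is exo, with the reacting atoms in a ring of five atoms. One convention comes first: barriers are counted from the separated molecules; unless something else is named they are given in electronic energy, in the gas phase, at ωB97M-V/def2-TZVP//B3LYP-D3(BJ)/def2-SVP. How high is the climb? The calculation finds a barrier of 23.0 kcal/mol in electronic energy above the separated molecules at ωB97M-V/def2-TZVP//B3LYP-D3(BJ)/def2-SVP in the gas phase. As for that height, the blind forecast of 19.0 kcal/mol for the barrier in electronic energy above the separated molecules at ωB97M-V/def2-TZVP//B3LYP-D3(BJ)/def2-SVP in the gas phase came out 4.0 kcal/mol too low.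

What happens once you include the zero-point energy? The step then has a barrier of 24.4 kcal/mol in electronic energy with zero-point energy above the separated molecules at ωB97M-V/def2-TZVP//B3LYP-D3(BJ)/def2-SVP in the gas phase. Next comes enthalpy, with a barrier of 23.8 kcal/mol in enthalpy above the separated molecules at ωB97M-V/def2-TZVP//B3LYP-D3(BJ)/def2-SVP in the gas phase. And free energy? The harmonic treatment yields a barrier of 37.2 kcal/mol in free energy (harmonic, 1 atm) above the separated molecules at ωB97M-V/def2-TZVP//B3LYP-D3(BJ)/def2-SVP in the gas phase.

The treatment of low modes after Grimme gives each vibration an entropy between that of a harmonic oscillator and that of a free rotor, closer to the rotor the softer the vibration, while zero-point energy and enthalpy stay harmonic. With that treatment you arrive at a barrier of 37.5 kcal/mol in free energy (low modes after Grimme, 1 atm) above the separated molecules at ωB97M-V/def2-TZVP//B3LYP-D3(BJ)/def2-SVP in the gas phase.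

What about the standard state? Switch it, and the harmonic treatment yields a barrier of 35.3 kcal/mol in free energy (harmonic, 1 M) above the separated molecules at ωB97M-V/def2-TZVP//B3LYP-D3(BJ)/def2-SVP in the gas phase. The Grimme treatment then yields a barrier of 35.6 kcal/mol in free energy (low modes after Grimme, 1 M) above the separated molecules at ωB97M-V/def2-TZVP//B3LYP-D3(BJ)/def2-SVP in the gas phase.

Where does the step lead? The path ends with a reaction energy of -30.5 kcal/mol in electronic energy between the minima at the two ends of the path at ωB97M-V/def2-TZVP//B3LYP-D3(BJ)/def2-SVP in the gas phase. The geometry level gives a reaction energy of -35.3 kcal/mol in electronic energy between the minima at the two ends of the path at B3LYP-D3(BJ)/def2-SVP in the gas phase. The step also shows a reaction energy of -36.0 kcal/mol in electronic energy between the separate, relaxed molecules of the two sides at ωB97M-V/def2-TZVP//B3LYP-D3(BJ)/def2-SVP in the gas phase. The blind forecast of -27.0 kcal/mol for the reaction energy in electronic energy between the separate, relaxed molecules of the two sides at ωB97M-V/def2-TZVP//B3LYP-D3(BJ)/def2-SVP in the gas phase came out 9.0 kcal/mol too high.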